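In the reactant `FC(F)(F)/[N:6]=[CH:3]/[O:5][c:9]1ccccc1`, a trifluoromethyl group sits on N6 and a phenyl group on O5, with C9 as the ring carbon bound to O5; between N6 and O5 stands C3, which carries one hydrogen. The product is `FC(F)(F)[N:6]([CH:3]=[O:5])[c:9]1ccccc1`. The step drawn here, read from left to right, is a Chapman rearrangement. The reactant is an imidate, in which O5 links C3 to the ring and N6 has two partners, the carbon of the trifluoromethyl group and C3. The product is a formamide, in which O5 is a terminal oxygen on C3 and N6 has three partners: the carbon of the trifluoromethyl group, C3 and C9. C9-N6 is the new bond on the product side, and C9-O5 is gone from it: C9, the ring carbon that carries the heteroatom on each side, passes from O5 to N6. O5-C3 rises to a double bond. C3-N6 drops to a single bond. One set of geometries, optimised at B3LYP-D3(BJ)/def2-SVP, serves both levels; reaction energies are differences between the reactant and the product, each at its lowest located minimum; electronic energies in the gas phase are used throughout. This step's reaction energy reads -11.5 kcal/mol at B3LYP/def2-SVP and -13.4 kcal/mol at B3LYP-D3(BJ)/def2-SVP: the reaction energy shifts by -1.9 kcal/mol. In this class, with 151 steps counted, the median shift is -2.4 kcal/mol and eight of ten fall between -3.4 kcal/mol and -1.7 kcal/mol; this step is among those counted and lies inside that span. On a further step of the class, take 2.4 kcal/mol off the value at B3LYP/def2-SVP, and the result estimates that step's reaction energy at B3LYP-D3(BJ)/def2-SVP, with a margin of 1.0 kcal/mol (how far that span reaches from its median); that margin is on the change of level alone. This step by the rule: -11.5 kcal/mol less 2.4 kcal/mol comes to -13.9 kcal/mol, where B3LYP-D3(BJ)/def2-SVP gives -13.4 kcal/mol; the two values lie 0.5 kcal/mol apart, inside the margin.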